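How high is the barrier when the sulfur end of this three-atom chain meets the alkyne, and how far does that number differ from one calculation to the next?

Let us begin with the drawing, `Fc1ccccc1[C:5]#[N+:6][S-:1].CS[C:8]#[CH:7]>>CS[c:8]1[s:1][n:6][c:5](-c2ccccc2F)[cH:7]1`. One reactant, `Fc1ccccc1[C:5]#[N+:6][S-:1]`, holds a chain of three atoms: C5, N6 and S1. C5 is triple-bonded to N6, N6 carries a formal positive charge, and S1, at the other end of the chain, carries a formal negative charge. On C5 sits a phenyl ring with fluorine on the ring carbon next to the point of attachment. S1 bears no substituent at all.

The other reactant, `[CH:7]#[C:8]SC`, is an alkyne with two different ends. C8 bears a sulfur atom with a methyl group on it, and C7 bears a hydrogen atom. The alkyne can therefore line up with the chain in two ways, and the drawing tells us which one this is. The product, `CS[c:8]1[cH:7][c:5](-c2ccccc2F)[n:6][s:1]1`, has C5 joined to C7 and S1 joined to C8.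

The product is a five-membered ring of one sulfur, one nitrogen and three carbons. Going round it, we pass S1, N6, C5, C7 and C8, and then return to S1. The methyl-bearing sulfur thus stands on the ring carbon next to S1, the fluorophenyl group stands on the ring carbon next to N6, and the hydrogen stays on C7. Nothing leaves: every atom of the two reactants is present in the product. The phenyl ring and the methyl group keep all their bonds. What the drawing cannot give is the height of the climb to the saddle point of this step.

Each number in a solvent rests on single points at the gas-phase geometries, in electronic energy at B3LYP-D3(BJ)/def2-SVP, and is set against the gas phase; the barrier is counted from the complex of the two partners; up to 0.5 kcal/mol counts as about the same. For the step itself, the calculation finds a barrier of 12.9 kcal/mol in the gas phase. In the conductor-like model acetonitrile raises the barrier by 1.7 kcal/mol and toluene raises it by 0.8 kcal/mol. In SMD acetonitrile raises the barrier by 1.7 kcal/mol and toluene raises it by 0.8 kcal/mol. The conductor-like model and SMD lie within 0.5 kcal/mol of each other in the barrier, for each solvent. The charges are IAO charges. The labelled atoms are S1, N6 and C5 of the chain and C7 and C8 of the alkyne, and at them C5-C7 forms, S1-C8 forms, C5-N6 drops in bond order and C7-C8 drops in bond order. The labelled atoms bear about as much charge, whatever its sign, at the transition state as at the reactant end of the path. In every 100 steps computed alike whose labelled atoms bear about as much charge, signs aside, at the transition state, acetonitrile in the conductor-like model lowers the barrier in 48, raises it in 17 and leaves it about the same in 35: this step belongs to the 17 with the higher barrier; in SMD acetonitrile raises this step's barrier.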